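How high is the barrier here? I turn to the drawing.

`c1cc(C)n[c:6]([NH:4][C:7]([C@H:2]2[CH2:1][C@H]3O[C@@H]2C(c2ccc(cc2)O)=C3c2ccc(O)cc2)=[O:5])c1`

The carbonyl carbon C7 carries O5, the ring carbon C2 and the nitrogen N4. N4 carries H4 and C6. C6 belongs to a pyridine ring, with a methyl group on the far side of the ring nitrogen. C2 sits in a bicyclic ether with an oxygen bridge and a hydroxyphenyl ring on each alkene carbon. C1 is the ring methylene beside C2.

The motion is a rotation around the bond from carbon to nitrogen in an N-aryl amide.

I mark C7-N4 as the moving bond, with the pyridine ring at one end and the bicycle at the other.

A neural network potential named OrbMol v2 yielded both energies and geometries.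

I put my questions in order. Which group sits beside O5 at each end? How far does C7-N4 stretch? Does N4 stay planar as it turns? Do the neighbouring bonds move too?

I take the ends first. C6 and H4 trade places: C6 is on the side of O5 in the form it leaves, H4 in the form it reaches. The torsion angle O5-C7-N4-H4 reads 73° at the saddle, against about 180° in the form it leaves and about 0° in the form it reaches. The torsion angle O5-C7-N4-C6 is about -5° in the form it leaves, -60° in the transition state and about -140° in the form it reaches. At the saddle point both groups on N4 lean toward O5, one on each face of the carbonyl plane.

Now I look at the bonds around the carbonyl carbon. C7-N4 is 1.37 Å in the form it leaves, 1.46 Å at the saddle point and 1.39 Å in the form it reaches. C7-C2 is 1.52 Å in the form it leaves, 1.50 Å at the transition state and 1.52 Å in the form it reaches.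

I check the nitrogen next. The angle sum at N4 reads about 340° at the saddle point, against 360° in the form it leaves and 349° in the form it reaches.

Then I follow the neighbours. A turn about C6-N4 comes with the motion. The group joined through C7-C2 turns as well. The dihedral angle N4-C7-C2-C1 reads 176° at the saddle, against about 175° in the form it leaves and about -145° in the form it reaches.

The potential approximates ωB97M-V in def2-TZVPD.

I turn to the energies.

Counting starts at the first minimum, with gas-phase electronic energy.

I read a climb of 15.4 kcal/mol to the saddle point.

The path was traced from a single initial conformer.

Opposite that climb stands a barrier of 4.8 kcal/mol for the way back. The end lies 10.6 kcal/mol above the start.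

Only one of the two paths over the top was computed.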